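Two reactants enter this case, and the discussion can begin from their drawn structures. In `C[C:7](C)=[O+:8][O-:6]`, C7 carries two methyl groups and is double-bonded to O8; O8 bears a formal positive charge and is joined to O6, the terminal oxygen, which bears a formal negative charge. In `CCOC(=O)C[SH:4]`, S4 holds H4 on one side and a methylene group on the other, and that methylene group separates S4 from the ester group. The reaction as drawn is `C[C:7](C)=[O+:8][O-:6].CCOC(=O)C[SH:4]>>CCOC(=O)C[S:4][C:7](C)(C)[O:8][OH:6]`. As drawn, from left to right, this step is an addition of the S-H bond of a single thiol molecule across a carbonyl oxide, computed in the gas phase. On the product side, C7 carries S4, O8 and both methyl groups, O8 is joined to O6, and O6 holds the former H4. C7-S4 and O6-H4 are the new bonds, S4-H4 breaks, and C7-O8 drops to a single bond. The ester group and the methyl groups keep their connections as drawn. Open at this stage are the place of the transition state on the path, its height, and the way the bonds that involve H4 move relative to each other.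

For the energies, unless something else is named, an energy here is an electronic energy at B3LYP-D3(BJ)/def2-SVP in the gas phase and a barrier is counted from the complex of the two partners. Throughout, bond orders are Wiberg bond orders in the IAO basis. Where on the path does the transition state lie? The transition state is reached at 17% of the stretch of the path in which the bonds change. The atoms to watch there are H4, S4, O6 and C7. 17% into the stretch of the path in which the bonds change, the electronic energy at B3LYP-D3(BJ)/def2-SVP in the gas phase stands at 5.8 kcal/mol above the complex of the two partners; C7-S4 is 2.95 Å long (bond order 0.15), O6-H4 is 1.34 Å long (0.34), S4-H4 is 1.55 Å long (0.61). How high does the energy stand at that saddle point? The calculation gives a barrier of 5.8 kcal/mol at B3LYP-D3(BJ)/def2-SVP in the gas phase, in electronic energy, above the complex of the two partners. Beside it stands a barrier of 7.7 kcal/mol at ωB97M-V/def2-TZVP//B3LYP-D3(BJ)/def2-SVP in the gas phase, in electronic energy, above the complex of the two partners. How far have the forming and breaking bonds moved at this point? At the transition state the three forming and breaking bonds stand, on average, at 26% of their change in bond order; under 40% counts as early and over 60% as late, so it is early; the per cent of the stretch measures something else, the place on the way. How do O6-H4 and S4-H4 compare there? At the transition state, O6-H4 and S4-H4 are about equally far along.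

Do O6-H4 and S4-H4 change one after the other or in concert? Along the path O6-H4 and S4-H4 change together. In the calculation, O6-H4 reaches half of its change at 20% of the stretch of the path in which the bonds change, and S4-H4 reaches half of its change at 21% of that stretch. And C7-S4? C7-S4 reaches half of its change at 43% of that stretch. Along the path the bonds change in one stage.

Then C7-S4 and S4-H4 are the bonds to look at. 52% into the stretch of the path in which the bonds change, the electronic energy at B3LYP-D3(BJ)/def2-SVP in the gas phase stands at 2.7 kcal/mol below the complex of the two partners; C7-S4 is 2.58 Å long (bond order 0.53), O6-H4 is 1.02 Å long (0.69), S4-H4 is 2.01 Å long (0.20). The point at 52% of that stretch is not the path's end: its energy stands 23.0 kcal/mol above the minimum at the product end of the path. The calculation finds a reaction energy of -25.7 kcal/mol at B3LYP-D3(BJ)/def2-SVP in the gas phase, in electronic energy, between the minima at the two ends of the path.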